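In `Cn1cc(Cl)[n:6][c:9]1[N:8]=[N+:2]=[N-:3]` the reacting atoms belong to a five-membered ring and to the chain on it. C9 is a ring carbon and bears the azide group, the chain N8, N2, N3, with N8 bonded to C9 and N3 at the open end. As drawn, N2 carries a formal positive charge and N3 a formal negative one. N6 is the ring nitrogen next to C9 and bears no group of its own. The ring carbon on the other side of N6 bears the chlorine, and the ring nitrogen on the other side of C9 bears the methyl group.

What has to happen to reach the product? The step as drawn is `Cn1cc(Cl)[n:6][c:9]1[N:8]=[N+:2]=[N-:3]>>Cn1cc(Cl)[n:6]2[c:9]1[n:8][n:2][n:3]2`. The open end of the chain has to meet the ring nitrogen: N6-N3 forms. This new bond closes a second five-membered ring, made of N6, C9, N8, N2 and N3, which shares the N6-C9 edge with the first ring.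

As drawn, from left to right, this step is an azide-tetrazole ring closure.

Where do the structures for the energies come from? The saddle point and the minima on both sides were optimised at B3LYP-D3(BJ)/def2-SVP in gas phase, and every other level here is a single point on those geometries.

That leaves two questions open. How high is the barrier to closing N6-N3? And how far does that number differ from level to level? The energies need a convention. Unless something else is named, an energy here is an electronic energy at B3LYP-D3(BJ)/def2-SVP in the gas phase, and a barrier is counted from the reactant at its lowest located minimum.

Take the shifts one level at a time. Which way does B3LYP-D3(BJ)/6-31G(d) take the barrier on these structures? Set against B3LYP-D3(BJ)/def2-SVP, B3LYP-D3(BJ)/6-31G(d)//B3LYP-D3(BJ)/def2-SVP lowers the barrier, counted from the reactant at its lowest located minimum, by 3.2 kcal/mol, both in electronic energy in the gas phase.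

Now another method with that same basis set: what does M06-2X/6-31G(d) do? Set against B3LYP-D3(BJ)/def2-SVP, M06-2X/6-31G(d)//B3LYP-D3(BJ)/def2-SVP moves the barrier, counted from the reactant at its lowest located minimum, by 0.2 kcal/mol, which counts as about the same, both in electronic energy in the gas phase.

And what does M06-2X/6-311+G(d,p) do, the same method with another basis set? Set against B3LYP-D3(BJ)/def2-SVP, M06-2X/6-311+G(d,p)//B3LYP-D3(BJ)/def2-SVP raises the barrier, counted from the reactant at its lowest located minimum, by 1.4 kcal/mol, both in electronic energy in the gas phase.

One level remains. Set against B3LYP-D3(BJ)/def2-SVP, ωB97X-D/def2-TZVP//B3LYP-D3(BJ)/def2-SVP moves the barrier, counted from the reactant at its lowest located minimum, by 0.2 kcal/mol, which counts as about the same, both in electronic energy in the gas phase.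

So how high is the barrier itself at each level? The count starts where the geometries were found, and the step there has a barrier of 27.7 kcal/mol in electronic energy above the reactant at its lowest located minimum at B3LYP-D3(BJ)/def2-SVP in the gas phase. Next on the same structures comes a barrier of 24.5 kcal/mol in electronic energy above the reactant at its lowest located minimum at B3LYP-D3(BJ)/6-31G(d)//B3LYP-D3(BJ)/def2-SVP in the gas phase. The calculation then gives a barrier of 27.5 kcal/mol in electronic energy above the reactant at its lowest located minimum at M06-2X/6-31G(d)//B3LYP-D3(BJ)/def2-SVP in the gas phase. After that stands a barrier of 29.1 kcal/mol in electronic energy above the reactant at its lowest located minimum at M06-2X/6-311+G(d,p)//B3LYP-D3(BJ)/def2-SVP in the gas phase. The count closes with a barrier of 27.9 kcal/mol in electronic energy above the reactant at its lowest located minimum at ωB97X-D/def2-TZVP//B3LYP-D3(BJ)/def2-SVP in the gas phase.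

What remains is the product side: how does the bicyclic product stand against the reactant? In the same order, the step opens with a reaction energy of 15.2 kcal/mol in electronic energy between the separate, relaxed molecules of the two sides at B3LYP-D3(BJ)/def2-SVP in the gas phase. Then come a reaction energy of 11.9 kcal/mol in electronic energy between the separate, relaxed molecules of the two sides at B3LYP-D3(BJ)/6-31G(d)//B3LYP-D3(BJ)/def2-SVP in the gas phase and a reaction energy of 10.0 kcal/mol in electronic energy between the separate, relaxed molecules of the two sides at M06-2X/6-31G(d)//B3LYP-D3(BJ)/def2-SVP in the gas phase. The remaining two entries are a reaction energy of 12.4 kcal/mol in electronic energy between the separate, relaxed molecules of the two sides at M06-2X/6-311+G(d,p)//B3LYP-D3(BJ)/def2-SVP in the gas phase and a reaction energy of 11.1 kcal/mol in electronic energy between the separate, relaxed molecules of the two sides at ωB97X-D/def2-TZVP//B3LYP-D3(BJ)/def2-SVP in the gas phase.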